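`O=[N+]([O-])c1ccc([C@@H:5]2[CH:9]=[CH:3][O:2]2)cc1`

A: Start with the drawn reactant. C5 is a ring carbon that carries one hydrogen and a benzene ring, and that benzene ring bears a nitro group opposite the point of attachment. C5 is bonded to O2 and to C9. C9 is doubly bonded to C3, and C3 is bonded to O2, so these four atoms make a four-membered ring. C3 and C9 each carry one hydrogen.

B: And the step as drawn?

A: It is `O=[N+]([O-])c1ccc([C@@H:5]2[CH:9]=[CH:3][O:2]2)cc1>>O=[N+]([O-])c1ccc(/[CH:5]=[CH:9]/[CH:3]=[O:2])cc1`

B: Which bonds change between the two sides?

A: O2-C5 breaks. O2-C3 rises to a double bond, C9-C5 rises to a double bond, and C3-C9 drops to a single bond. The benzene ring and the nitro group keep their bonds as drawn.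

B: What class of step is that?

A: As drawn, from left to right, this step is a four-electron ring opening of a 2H-oxete.

B: Then the open questions are these. How high is the barrier, what is the reaction energy, and how far do both numbers differ from level to level?

A: The level is B3LYP-D3(BJ)/def2-SVP in the gas phase and the energies are given in electronic energy, unless something else is named; a barrier is counted from the reactant at its lowest located minimum. The saddle point and the minima on both sides were optimised at B3LYP-D3(BJ)/def2-SVP. Each further level is a single point on those geometries.

B: What does the geometries' own level give?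

A: The calculation finds a barrier of 18.6 kcal/mol in electronic energy above the reactant at its lowest located minimum at B3LYP-D3(BJ)/def2-SVP in the gas phase. Beside it stands a -32.9 kcal/mol reaction energy in electronic energy between the separate, relaxed molecules of the two sides at B3LYP-D3(BJ)/def2-SVP in the gas phase.

B: Now take the other basis set, on the same geometries.

A: The single points give a barrier of 17.6 kcal/mol in electronic energy above the reactant at its lowest located minimum at B3LYP-D3(BJ)/6-31G(d)//B3LYP-D3(BJ)/def2-SVP in the gas phase. For the two sides, the step has a -33.1 kcal/mol reaction energy in electronic energy between the separate, relaxed molecules of the two sides at B3LYP-D3(BJ)/6-31G(d)//B3LYP-D3(BJ)/def2-SVP in the gas phase.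

B: And with a different functional and basis set?

A: Here the step carries a barrier of 20.8 kcal/mol in electronic energy above the reactant at its lowest located minimum at PBE0-D3(BJ)/def2-TZVP//B3LYP-D3(BJ)/def2-SVP in the gas phase. The two sides come to a -28.5 kcal/mol reaction energy in electronic energy between the separate, relaxed molecules of the two sides at PBE0-D3(BJ)/def2-TZVP//B3LYP-D3(BJ)/def2-SVP in the gas phase.

B: How does that barrier stand against the geometries' own level?

A: In electronic energy in the gas phase, the change from B3LYP-D3(BJ)/def2-SVP to PBE0-D3(BJ)/def2-TZVP//B3LYP-D3(BJ)/def2-SVP raises the barrier, counted from the reactant at its lowest located minimum, by 2.2 kcal/mol.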